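Two bonds have to be made in `CC1(C)[CH:9]=[CH:5][CH:6]=[CH:7]1.CNC(=O)[CH:1]=[CH2:4]>>CNC(=O)[C@H:1]1[C@H:7]2C(C)(C)[C@H:9]([CH:5]=[CH:6]2)[CH2:4]1`, C9-C4 and C7-C1, and none has to be broken. C9 and C7 are the ends of the diene inside the five-membered ring, where a carbon with two methyl groups joins them. C1 carries the methylcarbamoyl group, and C4 is the methylene end of the partner. C9-C5, C6-C7 and C4-C1 each drop to a single bond, and C5-C6 rises to a double bond. In the product the carbon with the two methyl groups bridges C7 and C9 across a six-membered ring of C1, C4, C5, C6, C7 and C9. The step drawn here, read from left to right, is a Diels-Alder reaction. The saddle point and the minima on both sides were optimised at B3LYP-D3(BJ)/def2-SVP, and every other level is a single point on those geometries. At the saddle point the reacting atoms form a ring of six atoms, in an exo arrangement, with the amide carbonyl group s-cis to the C4-C1 double bond. What does each single point do to the barrier, how high is the barrier at each level, and what reaction energy does each level give?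

Unless the sentence names something else, read every energy as electronic energy at B3LYP-D3(BJ)/def2-SVP in the gas phase and every barrier as measured from the separated molecules. The shifts come first, one level at a time. To begin, set against B3LYP-D3(BJ)/def2-SVP, M06-2X/6-31G(d)//B3LYP-D3(BJ)/def2-SVP raises the barrier, counted from the separated molecules, by 2.4 kcal/mol; both barriers are in electronic energy in the gas phase. At the next level, set against B3LYP-D3(BJ)/def2-SVP, PBE0-D3(BJ)/def2-TZVP//B3LYP-D3(BJ)/def2-SVP raises the barrier, counted from the separated molecules, by 1.4 kcal/mol; both barriers are in electronic energy in the gas phase. The two remaining levels share one functional and differ in basis set. For the one, set against B3LYP-D3(BJ)/def2-SVP, ωB97X-D/6-311+G(d,p)//B3LYP-D3(BJ)/def2-SVP raises the barrier, counted from the separated molecules, by 7.3 kcal/mol; both barriers are in electronic energy in the gas phase. For the other, set against B3LYP-D3(BJ)/def2-SVP, ωB97X-D/def2-TZVP//B3LYP-D3(BJ)/def2-SVP raises the barrier, counted from the separated molecules, by 8.6 kcal/mol; both barriers are in electronic energy in the gas phase. The barriers themselves stand in the same order, headed by the level of the geometry. The barrier in electronic energy above the separated molecules in the gas phase, always with the saddle point and the minima on both sides as optimised at B3LYP-D3(BJ)/def2-SVP, comes to 14.4 kcal/mol at B3LYP-D3(BJ)/def2-SVP, 16.8 kcal/mol at M06-2X/6-31G(d), 15.8 kcal/mol at PBE0-D3(BJ)/def2-TZVP, 21.7 kcal/mol at ωB97X-D/6-311+G(d,p) and 23.0 kcal/mol at ωB97X-D/def2-TZVP.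

Now the reaction energies, in that same order of levels. The level of the optimisation yields a -26.7 kcal/mol reaction energy at B3LYP-D3(BJ)/def2-SVP in the gas phase, in electronic energy, between the separate, relaxed molecules of the two sides. The next entry is a -32.3 kcal/mol reaction energy at M06-2X/6-31G(d)//B3LYP-D3(BJ)/def2-SVP in the gas phase, in electronic energy, between the separate, relaxed molecules of the two sides. Then comes a -31.2 kcal/mol reaction energy at PBE0-D3(BJ)/def2-TZVP//B3LYP-D3(BJ)/def2-SVP in the gas phase, in electronic energy, between the separate, relaxed molecules of the two sides. The pair that shares one functional opens with a -28.5 kcal/mol reaction energy at ωB97X-D/6-311+G(d,p)//B3LYP-D3(BJ)/def2-SVP in the gas phase, in electronic energy, between the separate, relaxed molecules of the two sides. Its second member yields a -27.0 kcal/mol reaction energy at ωB97X-D/def2-TZVP//B3LYP-D3(BJ)/def2-SVP in the gas phase, in electronic energy, between the separate, relaxed molecules of the two sides.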